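How high is the barrier of this step, and which of its many numbers do I quote?

Start with what is drawn: `C/[CH:2]=[CH:5]/[CH:1]=[CH:9]/C.c1coc([CH:7]=[O:3])n1>>C[C@H:2]1[CH:5]=[CH:1][C@@H:9](C)[O:3][C@@H:7]1c1ncco1`. A methyl group sits on C2 and another on C9, the two ends of the diene chain that runs through C5 and C1. Its partner is an aldehyde: C7 carries a hydrogen and an oxazole ring, and it is double-bonded to O3. The step drawn here, read from left to right, is a hetero-Diels-Alder reaction of a diene with a heterodienophile. Two bonds form, C2-C7 and C9-O3, and the product carries a ring of six atoms. In the drawing, C5-C1 rises to a double bond. C2-C5, C1-C9 and C7-O3 each drop to a single bond. The path followed here is the exo one.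

Now look at it as the forecaster did, from the structures alone. The forecaster reasoned that the aldehyde was an unactivated partner with a strong carbon-oxygen double bond. It thought the methyl groups were only weak donors. The oxazole ring should lower the acceptor orbital only slightly. The forecaster expected the two methyl groups near the forming bonds to add some cost. It expected a barrier above that of an activated all-carbon case. The forecaster also expected a smaller release of energy than with an all-carbon partner, owing to the strong carbonyl pi bond and the lost conjugation with the oxazole ring.

One convention comes before any number: unless something else is named, barriers are counted from the separated molecules and given in electronic energy, in the gas phase, at ωB97M-V/def2-TZVP//B3LYP-D3(BJ)/def2-SVP. On that count the calculation arrives at a 20.3 kcal/mol barrier above the separated molecules, in electronic energy at ωB97M-V/def2-TZVP//B3LYP-D3(BJ)/def2-SVP in the gas phase. The blind forecast of 28.0 kcal/mol for the barrier in electronic energy above the separated molecules at ωB97M-V/def2-TZVP//B3LYP-D3(BJ)/def2-SVP in the gas phase was 7.7 kcal/mol too high.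

That is one number for this saddle point, and the next ones change the kind of energy. Including zero-point energy gives a 22.3 kcal/mol barrier above the separated molecules, in electronic energy with zero-point energy at ωB97M-V/def2-TZVP//B3LYP-D3(BJ)/def2-SVP in the gas phase. Enthalpy gives a 21.3 kcal/mol barrier above the separated molecules, in enthalpy at ωB97M-V/def2-TZVP//B3LYP-D3(BJ)/def2-SVP in the gas phase.

The free energy of activation is the difference in Gibbs free energy between the saddle point and the starting molecules, at a stated temperature and standard state. The harmonic treatment gives a 35.5 kcal/mol barrier above the separated molecules, in free energy (harmonic, 1 atm) at ωB97M-V/def2-TZVP//B3LYP-D3(BJ)/def2-SVP in the gas phase. The treatment of low modes gives a 36.1 kcal/mol barrier above the separated molecules, in free energy (low modes after Grimme, 1 atm) at ωB97M-V/def2-TZVP//B3LYP-D3(BJ)/def2-SVP in the gas phase. Changing the standard state brings a 33.6 kcal/mol barrier above the separated molecules, in free energy (harmonic, 1 M) at ωB97M-V/def2-TZVP//B3LYP-D3(BJ)/def2-SVP in the gas phase and, with the same low-mode treatment, a 34.2 kcal/mol barrier above the separated molecules, in free energy (low modes after Grimme, 1 M) at ωB97M-V/def2-TZVP//B3LYP-D3(BJ)/def2-SVP in the gas phase.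

Next, keep the structures and change the method: on the geometries optimised at B3LYP-D3(BJ)/def2-SVP, the saddle point's and those of the minima on both sides, the barrier in electronic energy above the separated molecules in the gas phase comes to 15.0 kcal/mol at B3LYP-D3(BJ)/def2-SVP, 19.3 kcal/mol at B3LYP-D3(BJ)/def2-TZVP, 17.0 kcal/mol at M06-2X/6-31G(d), 20.8 kcal/mol at ωB97X-D/6-311+G(d,p) and 20.3 kcal/mol at ωB97M-V/def2-TZVP. The first comparison keeps the functional: set against B3LYP-D3(BJ)/def2-SVP, B3LYP-D3(BJ)/def2-TZVP//B3LYP-D3(BJ)/def2-SVP raises the barrier, counted from the separated molecules, by 4.3 kcal/mol; both barriers are in electronic energy in the gas phase. A second comparison concerns M06-2X: set against B3LYP-D3(BJ)/def2-SVP, M06-2X/6-31G(d)//B3LYP-D3(BJ)/def2-SVP raises the barrier, counted from the separated molecules, by 2.0 kcal/mol; both barriers are in electronic energy in the gas phase. The third concerns the remaining range-separated method: set against B3LYP-D3(BJ)/def2-SVP, ωB97X-D/6-311+G(d,p)//B3LYP-D3(BJ)/def2-SVP raises the barrier, counted from the separated molecules, by 5.8 kcal/mol; both barriers are in electronic energy in the gas phase.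

Where does the step lead? The separate molecules show a reaction energy of -28.2 kcal/mol between the separate, relaxed molecules of the two sides, in electronic energy at ωB97M-V/def2-TZVP//B3LYP-D3(BJ)/def2-SVP in the gas phase. The blind forecast of -18.0 kcal/mol for the reaction energy in electronic energy between the separate, relaxed molecules of the two sides at ωB97M-V/def2-TZVP//B3LYP-D3(BJ)/def2-SVP in the gas phase was 10.2 kcal/mol too high. The path shows a reaction energy of -21.9 kcal/mol between the minima at the two ends of the path, in electronic energy at ωB97M-V/def2-TZVP//B3LYP-D3(BJ)/def2-SVP in the gas phase. The optimisation level shows a reaction energy of -15.6 kcal/mol between the minima at the two ends of the path, in electronic energy at B3LYP-D3(BJ)/def2-SVP in the gas phase.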